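The trimethylsilyl member: `C=CC[N+:5](=[CH2:3])[O-:8].C[Si](C)(C)[C:4]#[CH:1]>>C=CC[N:5]1[CH2:3][C:4]([Si](C)(C)C)=[CH:1][O:8]1`

The dimethoxyboryl member: `C=CC[N+:5](=[CH2:3])[O-:8].COB(OC)[C:4]#[CH:1]>>C=CC[N:5]1[CH2:3][C:4](B(OC)OC)=[CH:1][O:8]1`

The two reactions shown share their class: either one, taken from left to right as drawn, is a 1,3-dipolar cycloaddition of a nitrone to an alkyne.

Same in both reactions: the left-hand side holds the nitrone, in which N5 carries the allyl group and a positive charge, is double-bonded to C3 and is bonded to the negatively charged O8. Beside it stands a terminal alkyne with the triple bond C4-C1 and a hydrogen on C1. The right-hand side of each reaction is one molecule, built around a five-membered ring of N5, C3, C4, C1 and O8. The new bonds in that ring are C3-C4 and O8-C1. No link between two atoms is gone, but the formal charges on N5 and O8 are. C3-N5 drops to a single bond, and C4-C1 drops to a double bond. The one group that changes stands on C4 on both sides: the trimethylsilyl member has the trimethylsilyl group there, bonded through silicon, and the dimethoxyboryl member has the dimethoxyboryl group, bonded through boron. On the left-hand side C4 is an alkyne carbon. On the right-hand side it is a ring carbon. Either way, the group sits directly on an atom whose bonds change, and C1 is the next atom along.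

Which member has the lower, that is the more negative, reaction energy is said only for differences above 1.0 kcal/mol; the structures of reactants and products were optimised once, at B3LYP-D3(BJ)/def2-SVP, and their harmonic frequencies come from that level too; only the kind of energy changes; level and medium stay B3LYP-D3(BJ)/def2-SVP and the gas phase; one definition serves both members: right-hand side less left-hand side, taken between the separate, relaxed molecules of the two sides; each free energy is that of ideal gases at 1 atm and 298.15 K; both reactions join two molecules into one; the entropy lost with the free motion of two molecules enters only the free energy, with a plus sign.

In electronic energy the reaction energy of the trimethylsilyl member is -47.3 kcal/mol and that of the dimethoxyboryl member -49.4 kcal/mol; the two differ by 2.1 kcal/mol, with the dimethoxyboryl member the lower.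

Taken in free energy, the reaction energy is -30.9 kcal/mol in the trimethylsilyl member's case and -31.2 kcal/mol in the dimethoxyboryl member's, 0.3 kcal/mol from each other: no lower member is named.

On paper, the dimethoxyboryl member's reaction forwards and the trimethylsilyl member's backwards add up to an exchange, whose energy is the dimethoxyboryl member's reaction energy less the trimethylsilyl member's.

On going from electronic energy to free energy the reaction energy of the trimethylsilyl member shifts by +16.4 kcal/mol, the one of the dimethoxyboryl member by +18.2 kcal/mol; that takes the difference from -2.1 kcal/mol to -0.3 kcal/mol: a change of 1.8 kcal/mol.

For 480 counted pairs from 459 reactions of the class, the median sizes are 16.8 kcal/mol for the shift of a reaction energy and 0.5 kcal/mol for the change of a difference; in eight pairs out of ten the change stays at 1.1 kcal/mol or less; of 313 pairs with a lower member in electronic energy, that member is still the lower in free energy in 283, the other one in none, and the call is too close in 30; the pairs counted for the class include this pair.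

Given a further pair from this class, the difference in electronic energy serves as the estimate in free energy, to within 1.1 kcal/mol eight times out of ten; of the 313 ranked pairs the ranking survives in 283; one reaction energy alone shifts by 16.8 kcal/mol in the median, at least double the 0.5 kcal/mol of a difference; whether the harmonic treatment is right in itself, these counts do not say.

This pair: a change of 1.8 kcal/mol in the difference, outside the 1.1 kcal/mol that covers eight pairs in ten; the dimethoxyboryl member lies lower in electronic energy, while in free energy no lower member can be named.

How often such an estimate holds was counted on some computed cases of the class; for further cases it may hold less often.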